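The bonds to be made and broken can be read from `C/[CH:7]=[CH:3]/[CH:2]=[CH2:5].CC(=O)[C:8]#[C:1]C(F)(F)F>>CC(=O)[C:8]1=[C:1](C(F)(F)F)[C@H:7](C)[CH:3]=[CH:2][CH2:5]1`: C5-C8 and C7-C1 form, and no bond breaks outright. The remaining changes lie in the bonds already present. C2-C3 rises to a double bond, C5-C2 and C3-C7 each drop to a single bond, and C8-C1 drops from a triple to a double bond. The product is a ring of six carbon atoms, with the methyl group on C7, the trifluoromethyl group on C1 and the acetyl group on C8. The step drawn here, read from left to right, is a Diels-Alder reaction with an alkyne as the dienophile. Turning an acyl group about its bond to the alkyne carbon can give more than one saddle point, and only one of them is given here, so its barrier is not shown to be the lowest; in a check of twelve reactions of ester and ketone alkynes (b3lyp-d3bj with def2-svp, three starts each, one group turned) two or three were found, the next about as high as the lowest on ten.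

The saddle point of this step, where the reacting atoms form a ring of six atoms, was located at B3LYP-D3(BJ)/def2-SVP, and the minima on both sides were optimised there as well. Every other level enters as a single point on those geometries. The setting, unless another is named: electronic energy, B3LYP-D3(BJ)/def2-SVP, the gas phase, with a barrier measured from the separated molecules. What does each further level do to the barrier of this saddle point? How high does the barrier then stand at each level?

Within the family of the geometry's own level, going from B3LYP-D3(BJ)/def2-SVP to B3LYP/6-31G(d)//B3LYP-D3(BJ)/def2-SVP, in electronic energy in the gas phase, raises the barrier, counted from the separated molecules, by 9.5 kcal/mol. Turning to a different functional with a basis set of its own, going from B3LYP-D3(BJ)/def2-SVP to PBE0-D3(BJ)/def2-TZVP//B3LYP-D3(BJ)/def2-SVP, in electronic energy in the gas phase, raises the barrier, counted from the separated molecules, by 2.2 kcal/mol. The next two levels share a functional and differ in the basis set. For the pair, the opening case is this one: going from B3LYP-D3(BJ)/def2-SVP to M06-2X/6-31G(d)//B3LYP-D3(BJ)/def2-SVP, in electronic energy in the gas phase, raises the barrier, counted from the separated molecules, by 3.0 kcal/mol. For its partner, going from B3LYP-D3(BJ)/def2-SVP to M06-2X/6-311+G(d,p)//B3LYP-D3(BJ)/def2-SVP, in electronic energy in the gas phase, raises the barrier, counted from the separated molecules, by 3.6 kcal/mol. Closing the series, going from B3LYP-D3(BJ)/def2-SVP to ωB97X-D/def2-SVP//B3LYP-D3(BJ)/def2-SVP, in electronic energy in the gas phase, raises the barrier, counted from the separated molecules, by 4.4 kcal/mol.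

With the shifts in hand, the barriers themselves can be taken in the same order. The starting point is a 7.5 kcal/mol barrier above the separated molecules, in electronic energy at B3LYP-D3(BJ)/def2-SVP in the gas phase. The calculation then has a 17.0 kcal/mol barrier above the separated molecules, in electronic energy at B3LYP/6-31G(d)//B3LYP-D3(BJ)/def2-SVP in the gas phase. Next comes a 9.7 kcal/mol barrier above the separated molecules, in electronic energy at PBE0-D3(BJ)/def2-TZVP//B3LYP-D3(BJ)/def2-SVP in the gas phase. The pair sharing a functional opens with a 10.5 kcal/mol barrier above the separated molecules, in electronic energy at M06-2X/6-31G(d)//B3LYP-D3(BJ)/def2-SVP in the gas phase. Its partner carries an 11.1 kcal/mol barrier above the separated molecules, in electronic energy at M06-2X/6-311+G(d,p)//B3LYP-D3(BJ)/def2-SVP in the gas phase. The series closes on an 11.9 kcal/mol barrier above the separated molecules, in electronic energy at ωB97X-D/def2-SVP//B3LYP-D3(BJ)/def2-SVP in the gas phase.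

What separates the two sides of the step once the new ring is closed? The geometry's own level yields a reaction energy that comes to -69.4 kcal/mol between the separate, relaxed molecules of the two sides, in electronic energy at B3LYP-D3(BJ)/def2-SVP in the gas phase. The calculation continues with a reaction energy that comes to -58.6 kcal/mol between the separate, relaxed molecules of the two sides, in electronic energy at B3LYP/6-31G(d)//B3LYP-D3(BJ)/def2-SVP in the gas phase. Next stands a reaction energy that comes to -70.7 kcal/mol between the separate, relaxed molecules of the two sides, in electronic energy at PBE0-D3(BJ)/def2-TZVP//B3LYP-D3(BJ)/def2-SVP in the gas phase. The pair sharing a functional has a reaction energy that comes to -73.8 kcal/mol between the separate, relaxed molecules of the two sides, in electronic energy at M06-2X/6-31G(d)//B3LYP-D3(BJ)/def2-SVP in the gas phase. Its partner comes with a reaction energy that comes to -69.2 kcal/mol between the separate, relaxed molecules of the two sides, in electronic energy at M06-2X/6-311+G(d,p)//B3LYP-D3(BJ)/def2-SVP in the gas phase. The final entry is a reaction energy that comes to -75.9 kcal/mol between the separate, relaxed molecules of the two sides, in electronic energy at ωB97X-D/def2-SVP//B3LYP-D3(BJ)/def2-SVP in the gas phase.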